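`FC(F)[C:9]#[N+:4][S-:8].C[C:7](C)=[N:6]CC#N>>C[C:7]1(C)[S:8][N:4]=[C:9](C(F)F)[N:6]1CC#N`

`[CH:9]#[N+:4][S-:8].C[C:7](C)=[N:6]CC#N>>C[C:7]1(C)[S:8][N:4]=[CH:9][N:6]1CC#N`

One class holds both reactions shown: taken from left to right as drawn, either one is a 1,3-dipolar cycloaddition of a nitrile sulfide to an imine.

One change between the two: the difluoromethyl member has a difluoromethyl group on C9 where the hydrogen member has a hydrogen. The rest I note once, for both.

Left-hand side, two molecules. The nitrile sulfide is a chain of S8, N4 and C9, with a positive formal charge on N4, a negative one on S8 and a triple bond C9-N4. The imine has a double bond N6-C7, two methyl groups on C7 and a cyanomethyl group on N6.

Right-hand side, one molecule: a five-membered ring with no formal charges. Going round it, the ring atoms are C7, S8, N4, C9 and N6.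

Bonds the right-hand side has and the left-hand side lacks: C9-N6 and S8-C7, two new bonds. C9-N4 drops to a double bond, and N6-C7 drops to a single bond. No bonded pair of the left-hand side comes apart.

The changed group stands directly on C9 on both sides, so on an atom whose bonds change: on the left C9 is the end of the chain, on the right it is the ring atom between N4 and N6.

Right-hand side less left-hand side, taken between the separate, relaxed molecules of the two sides: that is either member's reaction energy; which member has the lower, that is the more negative, reaction energy is said only for differences above 1.0 kcal/mol; reactants and products keep their gas-phase structures, and the solvent model is applied to these in a single-point calculation; only the medium changes; the reaction energies stay electronic and at B3LYP-D3(BJ)/def2-SVP.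

The reaction energies in the gas phase are -49.7 kcal/mol (the difluoromethyl member) and -43.4 kcal/mol (the hydrogen member), so that the difluoromethyl member lies 6.3 kcal/mol lower.

Taken in a conductor-like polarizable continuum model of acetonitrile, the reaction energy is -47.8 kcal/mol in the difluoromethyl member's case and -41.9 kcal/mol in the hydrogen member's; the two differ by 5.9 kcal/mol, with the difluoromethyl member the lower.

Run the hydrogen member's reaction forwards and the difluoromethyl member's backwards, on paper: the energy of that exchange is the hydrogen member's reaction energy less the difluoromethyl member's.

The difluoromethyl member's reaction energy shifts by +1.9 kcal/mol between the gas phase and the conductor-like model of acetonitrile; the hydrogen member's shifts by +1.5 kcal/mol; the difference reads +6.3 kcal/mol in the gas phase and +5.9 kcal/mol in the conductor-like model of acetonitrile and so changes by 0.4 kcal/mol.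

The count for this class covers 67 pairs built from 56 reactions: this change of medium shifts a reaction energy by 2.6 kcal/mol and the difference within a pair by 1.8 kcal/mol, median sizes; in eight pairs out of ten the difference changes by at most 2.4 kcal/mol; of 51 pairs with a lower member in the gas phase, that member is still the lower in the conductor-like model of acetonitrile in 48, the other one in 1, and the call is too close in 2; this pair was itself counted.

Looking ahead to the next pair of this class, estimate the difference in the conductor-like model of acetonitrile by the one in the gas phase; eight times out of ten the two lie within 2.4 kcal/mol; in 48 of the 51 ranked pairs the lower member stays the same; for a single reaction energy the median shift is 2.6 kcal/mol, above the difference's 1.8 kcal/mol yet under two times that; agreement between the two settings is counted; the accuracy of the continuum model is a separate matter.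

Held against that rule, this pair's difference changes by 0.4 kcal/mol, within the rule's 2.4 kcal/mol; the ranking is the same both times: the difluoromethyl member lies lower in the gas phase and in the conductor-like model of acetonitrile.

How often such an estimate holds was counted on some computed cases of the class; for further cases it may hold less often.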